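Start with the groups, read off `c1ccc([C:5]2=[N:6][C@H:1](C3CC3)[CH2:9]2)cc1>>c1ccc([C:5](/[N:6]=[CH:1]\C2CC2)=[CH2:9])cc1` as drawn. C5 carries a phenyl ring. C1 carries a cyclopropyl ring and one hydrogen, and in the reactant it is a stereocentre. C9 is a methylene with its two hydrogens and no other substituent. N6 bears nothing beyond its two neighbours in the ring. So phenyl and cyclopropyl stand on opposite corners of the ring, C5 and C1, and N6 and C9 are the two corners between them.

The reactant is a four-membered ring of C5, N6, C1 and C9, with one double bond in it, between C5 and N6. The product is an open chain, the same atoms in the row C9, C5, N6, C1, with double bonds on the two outer links and a single bond on the middle link.

As drawn, from left to right, this step is a four-electron ring opening of a 1-azetine.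

Now the bookkeeping, atom by atom. C9-C1 breaks. That is the ring bond opposite C5-N6, and it is the one bond lost in this step. C9-C5 rises to a double bond, so C9 ends up as a terminal methylene on C5. N6-C1 rises to a double bond, so C1 ends up with three neighbours: N6, its hydrogen and the cyclopropyl ring. C5-N6 drops to a single bond. No bond forms between atoms that were unbonded in the reactant, and no hydrogen moves: C1 keeps its hydrogen and C9 keeps both of its.

Two consequences can be read straight from the drawing. The stereocentre at C1 is gone in the product. And the two substituents end up at different places in the chain: the phenyl ring on C5, the inner carbon of the C9-C5 double bond, and the cyclopropyl ring on C1, the outer carbon of the N6-C1 double bond. The four atoms C5, N6, C1 and C9 carry every change of bond, and the phenyl and cyclopropyl rings stay whole, each on the atom where it started.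

How far a bond has come means the share that it has made of its change in Wiberg bond order between the path's two ends; energies are electronic, at B3LYP-D3(BJ)/def2-SVP, in the gas phase, counted from the minimum at the reactant end of the path. The barrier comes to 36.6 kcal/mol, the reaction energy to -4.6 kcal/mol. The saddle point has C9-C1 at 2.15 Å (bond order 0.53). 47%: so far the breaking bond has come at the saddle point; over 284 steps of the class, computed alike, the median is 46%, and the middle eight tenths run from 44% to 50%: this step lies inside that span. Cut in two at their median reaction energy, -6.2 kcal/mol, these steps part so: the more downhill half has its saddle points at a median of 45%, the other half at 47%: in this class the bonds have come less far at the saddle points of the more downhill steps; this step is of the less downhill half. Its class beside two others computed alike, in the order of their median reaction energies; each gives that median and the median of how far the bonds have come at the saddle points: 67 steps of the kind an allylboration of an aldehyde: -36.4 kcal/mol, 38%; 2,117 steps of the kind a Claisen-type [3,3]-sigmatropic rearrangement of an allyl vinyl or allyl aryl ether, sulfide or amine: -16.3 kcal/mol, 44%; this step's own class, 284 steps: -6.2 kcal/mol, 46%. On a next step of this step's class allow for 4 points to either side of the class's median: eight of ten or more of its steps lie within that; less far the more downhill that next step is.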